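The diene `C[C:2](=[CH2:1])[C:9](F)=[CH2:5]` is common to both reactions. It carries a methyl group on C2 and a fluorine on C9, its two inner carbons, and C1 and C5 are its methylene ends. Each of those ends has one of the groups next door. The aldehyde partner is `Fc1cccc([CH:4]=[O:3])c1` in one member and `FC(F)[CH:4]=[O:3]` in the other. The only difference is the group on C4, 3-fluorophenyl or difluoromethyl, and it sits directly on an atom that gains a bond. For the 3-fluorophenyl member the step is drawn as `C[C:2](=[CH2:1])[C:9](F)=[CH2:5].Fc1cccc([CH:4]=[O:3])c1>>C[C:2]1=[C:9](F)[CH2:5][C@@H:4](c2cccc(F)c2)[O:3][CH2:1]1`. C5-C4 forms and C1-O3 forms in the same step, and a ring of six atoms closes.

What should the group on C4 do to the barrier? The forecaster reasoned that the two fluorines of the difluoromethyl group would pull density from the carbonyl. It thought that this would leave C4 and O3 open to attack by the diene. It expected that the 3-fluorophenyl group would withdraw only weakly through the ring. The forecaster argued that the conjugation of that ring with the carbonyl would be partly broken at the transition state, and that this would raise the barrier. It expected no such loss for the difluoromethyl group. It concluded that the difluoromethyl aldehyde would have the lower barrier, and that the gap would be clear. Energies are given in electronic energy at ωB97M-V/def2-TZVP//B3LYP-D3(BJ)/def2-SVP in the gas phase and a barrier is counted from the separated molecules, unless something else is named. As to the order of the two barriers, the blind forecast that the difluoromethyl member would have the lower barrier holds: the barrier in electronic energy above the separated molecules at ωB97M-V/def2-TZVP//B3LYP-D3(BJ)/def2-SVP in the gas phase for the difluoromethyl member, 19.0 kcal/mol, is lower than that for the 3-fluorophenyl member, 23.9 kcal/mol. The blind forecast of 4.0 kcal/mol for the gap by which the difluoromethyl member would lie below the other, both barriers taken in electronic energy above the separated molecules at ωB97M-V/def2-TZVP//B3LYP-D3(BJ)/def2-SVP in the gas phase, came out 0.9 kcal/mol too small, which counts as a hit. The barrier in electronic energy above the separated molecules at ωB97M-V/def2-TZVP//B3LYP-D3(BJ)/def2-SVP in the gas phase of the 3-fluorophenyl member lies 4.9 kcal/mol above that of the difluoromethyl member.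

How long are the new bonds at each transition state? The varied group stands on C4, and C4 is one end of a new bond. The bond to ask about next is C5-C4. In the optimised structures, C5-C4 at the transition state of the 3-fluorophenyl member, 2.04 Å, is longer than that bond at the transition state of the difluoromethyl member, 1.99 Å. O3 is joined to C4 in the aldehyde, and C1-O3 is the other new bond. For that bond, C1-O3 at the transition state of the difluoromethyl member, 2.15 Å, is longer than that bond at the transition state of the 3-fluorophenyl member, 2.00 Å.

How far has each bond come? Bond orders are Wiberg bond orders in the IAO basis, at B3LYP-D3(BJ)/def2-SVP. Set side by side, the mean share of their change in bond order that the two forming bonds have made at the transition state of the difluoromethyl member, 39%, and that at the transition state of the 3-fluorophenyl member, 44%, are about the same. Within one member, at the transition state of the difluoromethyl member, C1-O3 is less advanced than C5-C4.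

How evenly do the two bonds change, and where on the path does each saddle point stand? The synchronicity at the transition state of the difluoromethyl member, 0.75, is smaller than that at the transition state of the 3-fluorophenyl member, 0.90. Along the path, the transition state of the difluoromethyl member is early. For the other member, the transition state of the 3-fluorophenyl member is central.

Where does the step end? The reaction energy in electronic energy between the separate, relaxed molecules of the two sides at ωB97M-V/def2-TZVP//B3LYP-D3(BJ)/def2-SVP in the gas phase for the 3-fluorophenyl member, -25.2 kcal/mol, is higher than that for the difluoromethyl member, -34.1 kcal/mol.

How do the two barriers stand with the energies of the geometry optimisation itself? The barrier in electronic energy above the separated molecules at B3LYP-D3(BJ)/def2-SVP in the gas phase for the difluoromethyl member, 12.7 kcal/mol, is lower than that for the 3-fluorophenyl member, 18.6 kcal/mol.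

Does the C1-O3 distance at the transition state go along with the barrier here?

In this pair the lower barrier in electronic energy above the separated molecules at ωB97M-V/def2-TZVP//B3LYP-D3(BJ)/def2-SVP in the gas phase goes with the longer C1-O3 distance at the transition state.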